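Start with the drawing: `Br[C:1]([CH:5]=[CH2:9])=[CH2:6].c1cncc(C[CH:8]=[O:7])c1>>Br[C:1]1=[CH:5][CH2:9][O:7][C@@H:8](Cc2cccnc2)[CH2:6]1`. In the diene `[CH2:9]=[CH:5][C:1](=[CH2:6])Br`, bromine sits on C1, which is bonded to C5 and to the methylene end C6. C5 carries the other methylene end, C9. The aldehyde partner brings C8 and O7, and its side chain hangs on C8. In the 3-pyridyl member, `[O:7]=[CH:8]Cc1cccnc1`, one methylene stands between C8 and a pyridine ring. In the benzyl member, `[O:7]=[CH:8]CCc1ccccc1`, two methylenes stand between C8 and a phenyl ring. That is the whole change, and it lies out on the side chain of an atom that gains a bond. C6-C8 forms and C9-O7 forms, so the product is a ring of six atoms. C8-O7, C1-C6 and C5-C9 drop to single bonds, while C1-C5 rises to a double bond.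

The forecaster reasoned that a pyridine ring this close to C8 would make the carbonyl carbon more electrophilic. The forecaster thought that the phenyl ring of the benzyl member would have a negligible effect on the carbonyl. The forecaster concluded that this pull should give the 3-pyridyl member the lower barrier, and it guessed a size for the gap.

Unless the sentence names something else, read every energy as electronic energy at ωB97M-V/def2-TZVP on geometries from B3LYP-D3(BJ)/def2-SVP in the gas phase and every barrier as measured from the separated molecules. On the direction, the blind forecast that the 3-pyridyl member would have the lower barrier holds: the barrier in electronic energy above the separated molecules at ωB97M-V/def2-TZVP//B3LYP-D3(BJ)/def2-SVP in the gas phase for the 3-pyridyl member, 23.7 kcal/mol, is lower than that for the benzyl member, 25.2 kcal/mol. The blind forecast of 1.2 kcal/mol for the gap by which the 3-pyridyl member would lie below the other, both barriers taken in electronic energy above the separated molecules at ωB97M-V/def2-TZVP//B3LYP-D3(BJ)/def2-SVP in the gas phase, came out 0.3 kcal/mol too small, which counts as a hit. Set side by side, the barrier in electronic energy above the separated molecules at ωB97M-V/def2-TZVP//B3LYP-D3(BJ)/def2-SVP in the gas phase of the 3-pyridyl member lies 1.5 kcal/mol below that of the benzyl member.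

Now the transition states. Each member has an endo one, with the reacting atoms in a ring of six atoms. Then come the two new bonds: C6-C8, with the side chain on its C8 end, and C9-O7 at the oxygen. Bond orders are Wiberg bond orders in the IAO basis, at B3LYP-D3(BJ)/def2-SVP. Bond by bond, the two members are about the same in the mean share of their change in bond order that the two forming bonds have made, the share of its change in bond order that C6-C8 has made and the share of its change in bond order that C9-O7 has made, all at the transition state. How evenly do the two bonds change? The synchronicity at the transition state of the benzyl member, 0.91, is larger than that at the transition state of the 3-pyridyl member, 0.83. As for the place on the path, the transition state is central in both members.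

The step ends at the ring with bromine on C1, `BrC1=CCO[C@@H](Cc2cccnc2)C1` in the 3-pyridyl member and `BrC1=CCO[C@H](CCc2ccccc2)C1` in the benzyl member. For these two products, the reaction energy in electronic energy between the separate, relaxed molecules of the two sides at ωB97M-V/def2-TZVP//B3LYP-D3(BJ)/def2-SVP in the gas phase for the benzyl member, -30.0 kcal/mol, and that for the 3-pyridyl member, -30.4 kcal/mol, are about the same. Last come the barriers again, and the barrier in electronic energy above the separated molecules at B3LYP-D3(BJ)/def2-SVP in the gas phase for the benzyl member, 19.3 kcal/mol, is higher than that for the 3-pyridyl member, 17.6 kcal/mol.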